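`C[C:4](=[CH2:8])[CH2:2][O:1][S@@:6](=O)c1cccc(F)c1`

The bonds at issue, C8-S6 to be made and C2-O1 to be broken, are read off the reaction as drawn: `C[C:4](=[CH2:8])[CH2:2][O:1][S@@:6](=O)c1cccc(F)c1>>C[C:4]([CH2:8][S:6](=O)(c1cccc(F)c1)=[O:1])=[CH2:2]`. As drawn, from left to right, this step is a [2,3] rearrangement of an allyl sulfinate to an allyl sulfone.

The reactant is a sulfinate whose allyl part runs from the oxygen O1 through the methylene C2 to C4, which carries a methyl group and a double bond to the methylene end C8. O1 is the link to S6, a stereocentre as drawn, which also bears a second oxygen, doubly bonded, and a phenyl ring with fluorine meta to sulfur. S6 and C8 stand at the two ends of the chain S6, O1, C2, C4, C8, and they share no bond in the reactant. At the saddle point these reacting atoms form a ring of five atoms. C8-S6 forms at the methylene end and C2-O1 breaks, leaving O1 bonded to sulfur alone. O1-S6 rises to a double bond, C4-C2 rises to a double bond, and C8-C4 drops to a single bond. In the sulfone, S6 bears two doubly bonded oxygens, and C2 is the new methylene end.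

In the steps of this class one molecule passes through the saddle point; either barrier is a height above the reactant at its lowest located minimum; energies, harmonic frequencies and geometries are from B3LYP-D3(BJ)/def2-SVP, gas phase. The zero-point energy is the vibrational energy left at absolute zero; the saddle point's share less the starting point's is added to the electronic barrier. A correction of -1.2 kcal/mol leads from this step's barrier of 36.6 kcal/mol in electronic energy to 35.4 kcal/mol with zero-point energy. Among 98 steps of this class the correction runs from -1.5 kcal/mol to -0.9 kcal/mol in four cases of five, with -1.2 kcal/mol as its median; the step told here lies inside that range. With only the electronic barrier of a further step in hand: take off 1.2 kcal/mol, keep 0.3 kcal/mol as margin; at least four of five counted steps lay inside. Here: 36.6 kcal/mol less 1.2 kcal/mol leaves 35.4 kcal/mol, against 35.4 kcal/mol computed: 0.0 kcal/mol apart, inside the margin.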